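`O=[C:3]=[C:2](Cl)/[CH:5]=[CH:8]\[CH:9]=[CH2:6]`

C3-C6 is the one bond that has to be made and no pair of atoms comes apart in `O=[C:3]=[C:2](Cl)/[CH:5]=[CH:8]\[CH:9]=[CH2:6]>>O=[C:3]1[CH2:6][CH:9]=[CH:8][CH:5]=[C:2]1Cl`, where every other change is a switch between double and single bonds. The step drawn here, read from left to right, is a six-electron ring closure of a dienylketene to a cyclohexa-2,4-dienone. The left molecule is an open chain of six carbons: a ketene end, with C3 as its central carbon, then two carbon-carbon double bonds, the terminal one ending in the methylene carbon C6. C5-C8 is drawn cis. The right molecule is a six-membered ring ketone with two double bonds in the ring. The new bond C3-C6 closes that ring, joining the ketene's central carbon to the methylene end of the chain. C3-C2 drops to a single bond, and C5-C8 and C9-C6 do likewise. C2-C5 rises to a double bond, and C8-C9 rises to a double bond. C3 stands as the ketone carbon on the right, and C6 as the ring methylene. Chlorine is the one substituent at the reacting atoms beyond the oxygen on C3, and it stands on C2, at one end of the new C2-C5 double bond. Each reaction energy is the difference between the reactant and the product, each at its lowest located minimum: what the product side has, less what the reactant side has; everything here is at B3LYP-D3(BJ)/def2-SVP in the gas phase, the geometries and harmonic frequencies too; throughout this class one molecule becomes another; 298.15 K, every species an ideal gas at 1 atm. This step's reaction energy is -33.4 kcal/mol in electronic energy and -30.1 kcal/mol in free energy: a correction of +3.3 kcal/mol. The correction splits into +0.9 kcal/mol from zero-point energy and thermal enthalpy and +2.4 kcal/mol from the entropy term. Over 14,077 computed steps of every class in which one molecule becomes another (up to 26 non-hydrogen atoms), around a median of 0.0 kcal/mol, four in five of the corrections lie from -1.7 kcal/mol to +2.8 kcal/mol; so a step of no known class is estimated by its electronic reaction energy unchanged, with 2.8 kcal/mol as the margin. Set apart as this class, 127 counted steps show a median correction of +3.4 kcal/mol, with +2.6 kcal/mol to +4.3 kcal/mol for four in five; this step's own correction lies inside that range. For a further step of the class: add 3.4 kcal/mol to its electronic reaction energy to obtain the one in free energy; margin 0.9 kcal/mol, that range's farthest reach from its median; neither margin says how accurate a reaction energy is at this level: each measures the spread of the correction. Here the rule by the count of molecules leaves -33.4 kcal/mol as it stands, and the calculation gives -30.1 kcal/mol: a gap of 3.3 kcal/mol, outside that rule's margin of 2.8 kcal/mol. The class's rule, worked likewise: -33.4 kcal/mol plus 3.4 kcal/mol gives -30.0 kcal/mol, 0.1 kcal/mol from the computed -30.1 kcal/mol, inside the class's margin of 0.9 kcal/mol; of the two the class's rule lands nearer.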